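On the left of `C[C:3]1([OH:5])ON[CH:9]=[N:7]1>>C[C:3]1=[N:7][CH:9]([OH:5])NO1`, C3 carries a methyl group and the hydroxyl group of O5, and it is also bonded to the ring oxygen and to N7. On the other side of N7 stands C9, which carries one hydrogen and is bonded to the ring nitrogen, an atom that bears a hydrogen of its own. What is called its class here: steps of two public data sets, computed anew, whose bonds form, break and change in order between the same elements and in the same pattern as this one's.

What is the reactant as a whole? It is a five-membered ring, closed through C3, the ring oxygen, the ring nitrogen, C9 and N7. The ring oxygen and the ring nitrogen are bonded to each other. C3 has four single bonds, one to each of its four neighbours. C9 and N7 share the one double bond of the ring.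

Which bonds change? C3-O5 breaks and C9-O5 forms. C9-N7 drops to a single bond, and C3-N7 rises to a double bond. The hydroxyl group passes from C3 to C9, the two carbons on either side of N7, and O5 keeps its hydrogen.

Which atoms stay as drawn? The methyl group on C3, the ring oxygen, the ring nitrogen with its hydrogen, and the hydrogen on C9 all keep their places.

What do the reacting atoms form at the saddle point? C3, O5, C9 and N7 form a ring of four atoms there.

What is new in the product? The double bond of the five-membered ring now joins C3 and N7, and C3 has three neighbours: the methyl carbon, the ring oxygen and N7. C9 now bears the hydroxyl group of O5 beside its hydrogen.

Geometries from B3LYP-D3(BJ)/def2-SVP; on them electronic energies in the gas phase, barriers from the minimum at the reactant end of the path. The barrier of this step: 63.5 kcal/mol at B3LYP/def2-SVP; 63.5 kcal/mol at B3LYP-D3(BJ)/def2-SVP; the move, 0.0 kcal/mol. Among the 72 steps of its class computed alike the median move is -0.7 kcal/mol; between -1.3 kcal/mol and -0.2 kcal/mol lie eight of ten: this step lies over the upper end of that span. In eight of ten or more of these steps the class's median, added to the barrier at B3LYP/def2-SVP, gave the barrier at B3LYP-D3(BJ)/def2-SVP to within 0.6 kcal/mol: on a next step of the class computed alike allow for that much. For this step the sum did not come within the allowance: 62.8 kcal/mol, 0.7 kcal/mol from its barrier at B3LYP-D3(BJ)/def2-SVP; with nothing added the two barriers lie 0.0 kcal/mol apart; this step is one of the 72 steps counted.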